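Student: Could you walk me through this step from left to right, `[CH:5]#[N+:9][CH2-:3].C[C:1](C1CCCC1)=[CH2:7]>>C[C@@:1]1(C2CCCC2)[CH:5]=[N:9][CH2:3][CH2:7]1`, and show me where the difficult part lies?

Tutor: Gladly. Take it slowly: we read the drawing, list what has to change, and only then ask the calculation. On the left, `[CH:5]#[N+:9][CH2-:3]` is a chain of three heavy atoms. C5 carries one hydrogen and a triple bond to N9, N9 bears the formal positive charge, and C3, joined to N9, is a methylene end with the formal negative charge. The other reactant, `C[C:1](C1CCCC1)=[CH2:7]`, has its double bond between C1 and C7. C1 bears a methyl group and a cyclopentyl ring, and C7 is a bare methylene end. On the right, `C[C@@:1]1(C2CCCC2)[CH:5]=[N:9][CH2:3][CH2:7]1` carries no formal charges, and its new ring runs from C1 to C5, N9, C3, C7 and back to C1. The methyl group and the cyclopentyl ring stand on C1 on both sides of the arrow.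

The step drawn here, read from left to right, is a 1,3-dipolar cycloaddition of a nitrile ylide to an alkene.

Now compare the two sides atom by atom. Two bonds must form, C5-C1 and C3-C7, while C1-C7 drops to a single bond and C5-N9 drops from a triple to a double bond. Notice the pairing: C5, the carbon with one hydrogen, meets C1, the carbon with the two groups, while the methylene end C3 meets the methylene end C7.

Now to the calculation. The setting, unless another is named: electronic energy, B3LYP-D3(BJ)/def2-SVP, the gas phase, with a barrier measured from the complex of the two partners. Bond orders are Wiberg bond orders in the IAO basis.

Where on the path does the transition state lie? 33% of the stretch of the path in which the bonds change lies before the transition state.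

How far have the two forming bonds come at that place? At the transition state the two forming bonds stand, on average, at 25% of their change in bond order; under 40% counts as early and over 60% as late, so it is early; the per cent of the stretch measures something else, the place on the way.

How high is the climb to it? The calculation gives a barrier of 12.0 kcal/mol above the complex of the two partners, in electronic energy at B3LYP-D3(BJ)/def2-SVP in the gas phase. Beside it stands a barrier of 13.8 kcal/mol above the complex of the two partners, in electronic energy at ωB97M-V/def2-TZVP//B3LYP-D3(BJ)/def2-SVP in the gas phase.

Do C3-C7 and C5-C1 change one after the other, or together? Along the path C3-C7 and C5-C1 change together. C5-C1 reaches half of its change at 53% of the stretch of the path in which the bonds change, and C3-C7 reaches half of its change at 49% of that stretch. Along the path the bonds change in one stage.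

Let us walk on along the path and look at the pairs C5 and C1, C3 and C7: the point at 52% of the stretch of the path in which the bonds change has an electronic energy at B3LYP-D3(BJ)/def2-SVP in the gas phase of 5.9 kcal/mol above the complex of the two partners, with 2.22 Å for C5-C1 (bond order 0.48), 2.22 Å for C3-C7 (0.55). Keep your eye on those same four atoms, C5, C1, C3 and C7. Then, with them in view, the point at 97% of that stretch has an energy of -47.6 kcal/mol, with 1.73 Å for C5-C1 (bond order 0.89), 1.71 Å for C3-C7 (0.95).

At 97% of that stretch the path is not yet at its end: the energy there lies 15.8 kcal/mol above the minimum at the product end of the path. Over the step the calculation finds a -63.4 kcal/mol reaction energy between the minima at the two ends of the path, in electronic energy at B3LYP-D3(BJ)/def2-SVP in the gas phase. This step's reaction energy is better taken from ωB97M-V/def2-TZVP, which on the same geometries gives -71.1 kcal/mol.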